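Groups at the reacting atoms, read off the drawn step `C[C:5]1=[C:9](N)[NH:1][C:7](=O)C1>>[H]/[N:1]=[C:9](\N)[C:5]1(C)C[C:7]1=O`: a methyl group on C5, an amino group on C9, one hydrogen on N1, a carbonyl oxygen on C7. What is called its class here: steps of two public data sets, computed anew, whose bonds form, break and change in order between the same elements and in the same pattern as this one's.

The reactant is a five-membered cyclic amide. Going round its ring: N1, the carbonyl carbon C7, an unlabelled methylene carbon, C5, C9, and back to N1. C5 and C9 share the ring's one carbon-carbon double bond, so C9 carries the amino group and N1, and C5 carries the methyl group and the methylene carbon. N1 is the amide nitrogen, bonded to C7 and C9. The methylene carbon is attached to C5 and C7, and both of those attachments stay as drawn.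

Four labelled atoms carry the change. C7 leaves N1 and attaches to C5: the amide bond N1-C7 breaks and the new bond C7-C5 forms. Two bonds change order in the same step: N1-C9 rises to a double bond, and C9-C5 drops to a single bond. At the saddle point the reacting atoms C5, C9, N1 and C7 form a ring of four atoms.

The product holds a new three-membered ring, a cyclopropanone made of C5, C7 and the methylene carbon. C5 is now a quaternary ring carbon bearing the methyl group and C9. C9 stands outside the ring as an amidine carbon, with the amino group and a double bond to N1, and N1 is an imine nitrogen bearing its hydrogen.

The geometries come from B3LYP-D3(BJ)/def2-SVP; the barriers, electronic energies in the gas phase, count from the minimum at the reactant end of the path. The barrier of this step: 64.3 kcal/mol at M06-2X/def2-TZVP; 64.1 kcal/mol at ωB97M-V/def2-TZVP; the move, -0.2 kcal/mol. Of its class 196 steps are computed alike: for them that move has a median of -1.6 kcal/mol, and eight of ten lie between -2.2 kcal/mol and 0.0 kcal/mol: this step lies inside that span. Add the class's median to a barrier at M06-2X/def2-TZVP: in eight of ten or more of these steps the sum lay within 1.6 kcal/mol of the barrier at ωB97M-V/def2-TZVP; on a next step of the class allow for as much. This step's own sum, 62.7 kcal/mol, misses its barrier at ωB97M-V/def2-TZVP by 1.4 kcal/mol: within the allowance; without the median added the miss is 0.2 kcal/mol; this step is itself among the 196 steps counted.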